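The nitrile ylide `[CH:6]#[N+:8][CH2-:1]` has three atoms in its reacting chain: C6, which carries one hydrogen; N8, which carries the positive formal charge; and C1, a methylene end that carries the negative formal charge. The alkyne `C[C:9]#[C:4]c1cccc(Cl)c1` has its triple bond between C9, which bears a methyl group, and C4, which bears a phenyl group with a chlorine in the meta position. The product as drawn is `C[C:9]1=[C:4](c2cccc(Cl)c2)[CH2:1][N:8]=[CH:6]1`. The step drawn here, read from left to right, is a 1,3-dipolar cycloaddition of a nitrile ylide to an alkyne. Two bonds form. C6-C9 joins the hydrogen-bearing end of the ylide to the methyl-bearing carbon of the alkyne. C1-C4 closes the other side, joining the methylene end to the aryl-bearing carbon. C9-C4 drops to a double bond. The carbon-nitrogen triple bond of the ylide appears as a double bond in the product. The formal charges of the ylide are absent from the product, a neutral molecule. Its ring has five members, four carbons and one nitrogen. Every barrier is taken from the separated molecules; barriers are told in electronic energy, at B3LYP-D3(BJ)/def2-SVP; a solvent model enters by single points alone, on the geometries optimised in the gas phase. The barrier of this step is 7.6 kcal/mol in the gas phase, 9.7 kcal/mol in a conductor-like polarizable continuum model of acetonitrile: a change of +2.1 kcal/mol. With 305 steps of this class counted, the barrier shifts by a median of +1.8 kcal/mol, in eight of ten steps by +1.1 kcal/mol to +2.6 kcal/mol; this step, itself counted, lies within that span. If a further step of this class is in question, the barrier in the gas phase plus 1.8 kcal/mol serves as the estimate of the one in the conductor-like model of acetonitrile; the margin that goes with the estimate is 0.8 kcal/mol (so far does the span reach from its median); the margin tells how well the one medium's barrier can stand in for the other's, nothing on the continuum model's accuracy. On the present step 7.6 kcal/mol plus 1.8 kcal/mol comes out at 9.4 kcal/mol; computed in the conductor-like model of acetonitrile, the barrier is 9.7 kcal/mol, and that leaves 0.3 kcal/mol, inside the margin; the barrier in the gas phase, left as it is, lies 2.1 kcal/mol from the value computed in the conductor-like model of acetonitrile.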